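`C[C@@:3]1([CH:6]=O)[CH:9]=[CH:4][CH:7]=[C:5]1C1CCCC1>>C[C:3]1=[C:5](C2CCCC2)[CH:7]=[CH:4][C@H:9]1[CH:6]=O`

`Cc1ccc([C:5]2=[CH:7][CH:4]=[CH:9][C@@:3]2(C)[CH:6]=O)cc1>>Cc1ccc([C:5]2=[C:3](C)[C@H:9]([CH:6]=O)[CH:4]=[CH:7]2)cc1`

One class holds both reactions shown: taken from left to right as drawn, either one is a [1,5]-sigmatropic shift of an acyl group around a cyclopentadiene ring.

The one change between the two structures is the group on C5: in the cyclopentyl member a saturated ring of five carbons, in the 4-methylphenyl member a benzene ring with a methyl group on the ring carbon opposite the point of attachment. Notes for both members from here on. Left-hand side: a five-membered ring running C3, C9, C4, C7, C5, where C3 carries a methyl group and a formyl group, whose carbon is C6, and C9 carries a hydrogen. Right-hand side: C3 carries the methyl group alone, and C9 carries the hydrogen and the formyl group. New on the right-hand side is C6-C9; C6-C3 is gone. Inside the ring, C3-C5 rises to a double bond and C4-C7 rises to a double bond, while C9-C4 drops to a single bond and C7-C5 drops to a single bond. Now the changed group: it stands on C5 on both sides, directly on an atom whose ring bonds change. C5 is an end of C3-C5 and of C7-C5. C5 is also bonded to C3, the atom that holds C6 on the left-hand side. On the right-hand side, C3 stands between C5 and C9, the atom that holds C6 there.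

Both reaction energies are defined alike: the difference between the reactant and the product, each at its lowest located minimum, with the left-hand side subtracted; reaction energies are ranked with their signs, the more negative being the lower, and not ranked at 1.0 kcal/mol or less apart; the four reaction energies are electronic energies, computed for the gas phase; reactants and products keep the structures optimised at B3LYP-D3(BJ)/def2-SVP, at whichever level their energy is computed.

At B3LYP/def2-SVP the reaction energy of the cyclopentyl member is -1.8 kcal/mol and that of the 4-methylphenyl member -0.3 kcal/mol, so that the cyclopentyl member lies 1.5 kcal/mol lower.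

The cyclopentyl member has a reaction energy of 0.1 kcal/mol at B3LYP-D3(BJ)/def2-SVP, the 4-methylphenyl member one of 1.2 kcal/mol, so that the cyclopentyl member lies 1.1 kcal/mol lower.

The difference, the 4-methylphenyl member's reaction energy less the cyclopentyl member's, is what a formal exchange would cost or give: the 4-methylphenyl member's reaction forwards together with the cyclopentyl member's backwards.

Putting B3LYP-D3(BJ)/def2-SVP in place of B3LYP/def2-SVP shifts the cyclopentyl member's reaction energy by +1.9 kcal/mol and the 4-methylphenyl member's by +1.5 kcal/mol: the difference goes from +1.5 kcal/mol to +1.1 kcal/mol, a change of 0.4 kcal/mol.

For this class the count runs over 155 pairs, which draw on 129 reactions: the median shift of a reaction energy is 0.9 kcal/mol in size, the median change of a difference 0.3 kcal/mol; eight in ten differences change by 0.8 kcal/mol or less; ranking is possible at B3LYP/def2-SVP for 77 pairs: at B3LYP-D3(BJ)/def2-SVP the ranking comes out the same in 66, opposite in none, too close to call in 11; this pair was itself counted.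

For one more pair from the class, the difference at B3LYP/def2-SVP serves as the estimate at B3LYP-D3(BJ)/def2-SVP, to within 0.8 kcal/mol eight times out of ten; in 66 of the 77 ranked pairs the lower member stays the same; single reaction energies are shifted at least twice as much, 0.9 kcal/mol against 0.3 kcal/mol in the median; the counts compare one setting with the other and give no verdict on either level.

This pair: a change of 0.4 kcal/mol in the difference, within the 0.8 kcal/mol that covers eight pairs in ten; at B3LYP/def2-SVP as at B3LYP-D3(BJ)/def2-SVP, the lower reaction energy belongs to the cyclopentyl member.

How often such an estimate holds was counted on some computed cases of the class; for further cases it may hold less often.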